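Both paths begin with the same two molecules, the azide `Fc1ccc([N:6]=[N+:8]=[N-:2])cc1` and the alkyne `Cl[C:1]#[CH:4]`. What has to be known about them? In the azide, N6 carries the fluorinated benzene ring, N8 stands in the middle of the nitrogen chain, and N2 is the terminal nitrogen. In the alkyne, C1 carries the chlorine and C4 carries the hydrogen. Both paths join the two ends of the nitrogen chain to the two carbons of the alkyne, and each product holds a new ring of five atoms, with N8 between N6 and N2. Up to this point one description serves for both; the fork lies in which carbon meets which nitrogen.

On the substituted carbon at substituted nitrogen path, drawn as `Fc1ccc([N:6]=[N+:8]=[N-:2])cc1.Cl[C:1]#[CH:4]>>Fc1ccc(-[n:6]2[n:8][n:2][cH:4][c:1]2Cl)cc1`, N6-C1 forms and N2-C4 forms. On the substituted carbon at terminal nitrogen path, drawn as `Fc1ccc([N:6]=[N+:8]=[N-:2])cc1.Cl[C:1]#[CH:4]>>Fc1ccc(-[n:6]2[n:8][n:2][c:1](Cl)[cH:4]2)cc1`, N6-C4 forms and N2-C1 forms. In the one product C1 is bonded to N6, in the other to N2.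

Nothing in these drawings settles what comes next, and a sceptic asks for each item in turn. How far apart are the reacting atoms at each transition state? How far have the new bonds come there? How high is each barrier, and how large is the gap between the two? Do the two transition states differ in the balance between their new bonds?

Begin with the distances. At the saddle point of the substituted carbon at substituted nitrogen path, the reacting atoms form a ring of five atoms. The optimised structure has lengths of 2.24 Å for N6-C1 and 2.15 Å for N2-C4 at the transition state of the substituted carbon at substituted nitrogen path. Its rival shows lengths of 2.19 Å for N6-C4 and 2.20 Å for N2-C1 at the transition state of the substituted carbon at terminal nitrogen path.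

Distances leave open how much bonding has been made, and the measure has to be pinned down before that can be asked. By bond order is meant the Wiberg bond order in the IAO basis, at B3LYP-D3(BJ)/def2-SVP. On that measure, the two forming bonds have made 21% of their change in bond order on average at the transition state of the substituted carbon at substituted nitrogen path. For the rival, the two forming bonds have made 21% of their change in bond order on average at the transition state of the substituted carbon at terminal nitrogen path.

Now the question of energy, and with it the terms on which it is asked. The setting, unless another is named: electronic energy, ωB97M-V/def2-TZVP//B3LYP-D3(BJ)/def2-SVP, the gas phase, with a barrier measured from the separated molecules. How high are the two barriers, and how large is the gap? In the calculation, from the substituted carbon at substituted nitrogen path to the substituted carbon at terminal nitrogen path the barrier in electronic energy above the separated molecules at ωB97M-V/def2-TZVP//B3LYP-D3(BJ)/def2-SVP in the gas phase goes up by 1.3 kcal/mol, from 20.1 kcal/mol to 21.4 kcal/mol. On these barriers, the substituted carbon at substituted nitrogen path is favoured over the substituted carbon at terminal nitrogen path, of the paths computed.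

A sceptic does not stop at a verdict. What differs between the two transition states? Take each ring in turn. N6-C1 at the transition state of the substituted carbon at substituted nitrogen path, 2.24 Å, is longer than N2-C4, 2.15 Å. Beside it, N6-C4 at the transition state of the substituted carbon at terminal nitrogen path, 2.19 Å, and N2-C1, 2.20 Å, are about the same.

Do unequal distances mean unequal progress of the two new bonds? N2-C4 and N6-C1 are about equally far along at the transition state of the substituted carbon at substituted nitrogen path, with a synchronicity of 0.93 at the transition state of the substituted carbon at substituted nitrogen path. At the transition state of the substituted carbon at terminal nitrogen path, N6-C4 and N2-C1 are about equally far along, with a synchronicity of 0.98 at the transition state of the substituted carbon at terminal nitrogen path.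

And the mean share of bond change, set side by side? The mean share of their change in bond order that the two forming bonds have made at the transition state of the substituted carbon at substituted nitrogen path, 21%, and that at the transition state of the substituted carbon at terminal nitrogen path, 21%, are about the same. Where do these structures stand along their paths? The transition state is early in both paths.

Does the gap belong to one method alone? The method behind the geometries has barriers of its own. The barrier in electronic energy above the separated molecules at B3LYP-D3(BJ)/def2-SVP in the gas phase on the substituted carbon at substituted nitrogen path, 14.1 kcal/mol, is lower than that on the substituted carbon at terminal nitrogen path, 16.2 kcal/mol.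

Last come the ends of the paths, the products `Fc1ccc(-n2nncc2Cl)cc1` and `Fc1ccc(-n2cc(Cl)nn2)cc1`. The reaction energy in electronic energy between the separate, relaxed molecules of the two sides at ωB97M-V/def2-TZVP//B3LYP-D3(BJ)/def2-SVP in the gas phase on the substituted carbon at terminal nitrogen path, -76.2 kcal/mol, is lower than that on the substituted carbon at substituted nitrogen path, -74.2 kcal/mol.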